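In the reaction `C[c:2]1[n:6][cH:10][cH:11][n:5][n:8]1.C/[CH:1]=[CH:4]/C(F)(F)F>>C[C@:2]12[N:6]=[CH:10][C@H:11]([N:5]=[N:8]1)[C@@H:4](C(F)(F)F)[C@@H:1]2C`, the six-membered ring carries its methyl group on C2, and C11, the ring carbon across from it, bears a hydrogen. C2 stands between N6 and N8; C11 stands between C10 and N5, and C10 bears a hydrogen as well. The two routes around the ring from C2 to C11 run through N6 and C10 on one side and through N8 and N5 on the other. The alkene partner carries a methyl group on C1 and a trifluoromethyl group on C4, each of these carbons with one hydrogen, and the two groups stand trans as drawn.

The product joins C2 to C1 and C11 to C4. The two methyl-bearing carbons thus become neighbours, and the trifluoromethyl group ends up on the carbon next to C11. Two bonds form, C2-C1 and C11-C4, and none breaks; the product holds every atom of both partners. C2 and C11 become the bridgeheads of a bicycle with three bridges of two atoms each: one is N6 and C10, another N8 and N5, and the new one C1 and C4. Any two of these bridges close a six-membered ring through the bridgeheads. C1-C4 drops to a single bond, and the other two bridges each hold a double bond as drawn, N6-C10 and N5-N8. No atom of either partner or of the product bears a formal charge.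

How high is the saddle point on the way from the two partners to this bicycle?

Energies are electronic, at B3LYP-D3(BJ)/def2-SVP; the barrier is counted from the complex of the two partners; each number in a solvent rests on single points at the gas-phase geometries and is set against the gas phase; 0.5 kcal/mol or less counts as about the same. For this step the calculation arrives at a barrier of 26.0 kcal/mol in the gas phase. In the conductor-like model acetonitrile lowers the barrier by 0.2 kcal/mol and toluene lowers it by 0.1 kcal/mol: both count as about the same as in the gas phase. In SMD acetonitrile raises the barrier by 0.5 kcal/mol and toluene raises it by 1.0 kcal/mol: the first counts as about the same as in the gas phase. The two continuum models part most for toluene: SMD gives a barrier 1.1 kcal/mol higher than the conductor-like model. Charges are IAO charges. The labelled atoms are the ring atoms C2, N6, C10, C11, N5 and N8 and the alkene carbons C1 and C4; at them C2-C1 and C11-C4 form, C1-C4, C2-N8, C2-N6, N5-C11 and C10-C11 drop to single bonds, and N5-N8 and N6-C10 rise to double bonds. Signs aside, the labelled atoms bear about as much charge at the transition state as at the reactant end of the path. Take 100 steps computed alike whose labelled atoms bear about as much charge, signs aside, at the transition state: acetonitrile in the conductor-like model lowers the barrier in 54 of them, leaves it about the same in 33 and raises it in 13; this step is among the 33 with about the same barrier; in SMD acetonitrile leaves this step's barrier about the same.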